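How high is the barrier to the one new bond in the step `n1cc(n[c:3]c1N(C[CH:7]=[CH2:1])C(c1cc2c(c(c1)Oc1ccc(cc1)S(CC)(=O)=O)cn(C)n2)=O)C>>Cc1cnc2N(C(=O)c3cc4c(cn(n4)C)c(Oc4ccc(cc4)S(CC)(=O)=O)c3)C[C@@H:7]([c:3]2n1)[CH2:1]`? The reaction is a five-membered ring closure by an aryl radical onto an allyl group. In the reactant, C3 is a ring carbon without hydrogen and carries the radical centre; its ring is six-membered and holds two nitrogens. The neighbouring ring carbon bears the amide nitrogen, which also carries the carbonyl group and the allyl group. That nitrogen reaches C7 through one methylene group; C7 is the inner alkene carbon and C1 the terminal one. Which bonds change as drawn? C7-C3 forms, C1-C7 drops to a single bond, and no bond breaks. In the product, C1 is a methylene end that carries the radical centre, attached to C7 in the new ring. How close do C3 and C7 stand at the saddle point, and how far has the alkene bond stretched there? The alkene shows C1-C7 measuring 1.32 Å at the path's start. The forming ring shows C7-C3 at 2.22 Å at the saddle, beside C1-C7 of length 1.35 Å in the transition structure. The finished ring shows a C7-C3 separation of 1.52 Å at the end of the path, beside a C1-C7 distance of 1.48 Å at the path's product end. What does the closure cost in energy, and where does the step finish? For the energies, counting starts at the minimum on the reactant side, with gas-phase free energy (298 K and 1 atm, low modes after Grimme). The neural network potential OrbMol v2 supplied the energies and structures. The closure carries a barrier of 5.6 kcal/mol. The calculation gives the step a reaction energy that comes to -27.7 kcal/mol between the two end minima. The path began from a single starting conformer. The potential approximates ωB97M-V with def2-TZVPD.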